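`Fc1ccccc1[CH2:7][OH:3].COC[N:4]=[CH2:6]`

Start with who sits where. C7 carries O3, H7 and a second hydrogen, and it hangs on a benzene ring with a fluorine on the neighbouring ring carbon. O3 carries H3. In the other molecule C6 is a methylene end doubly bonded to N4, and N4 carries a methoxymethyl group.

The step as drawn: `Fc1ccccc1[CH2:7][OH:3].COC[N:4]=[CH2:6]>>Fc1ccccc1[CH:7]=[O:3].COC[NH:4][CH3:6]`.

The step drawn here, read from left to right, is an uncatalysed transfer of two hydrogens from an alcohol to an imine.

H7-C6 and H3-N4 form. H7-C7 and O3-H3 break. C7-O3 rises to a double bond and C6-N4 drops to a single bond.

The forecaster reasoned that the proton transfer to nitrogen would be cheap and that the hydride transfer would be the hard part. O3-H3 should then change before H7-C7, with the proton leading and the hydride following. Both transfers were expected to pass through a single saddle with no intermediate. The forecaster judged the step to be roughly thermoneutral or slightly downhill, so the transition state should lie near the middle of the path. The forecaster argued that the ring fluorine would make C7 a slightly poorer hydride donor and raise the barrier a little. It expected the methoxymethyl group to leave C6 quite electrophilic, a modest help for the hydride transfer. It also expected the proton relay to temper the barrier.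

Now the path. What follows is electronic energy at B3LYP-D3(BJ)/def2-SVP in the gas phase, with each barrier counted from the complex of the two partners, wherever nothing else is named. By bond order is meant the Wiberg bond order in the IAO basis.

Take the four bonds at H7 and H3: the point at 5% of the stretch of the path in which the bonds change has an electronic energy at B3LYP-D3(BJ)/def2-SVP in the gas phase of 13.6 kcal/mol above the complex of the two partners, with 1.86 Å for H7-C6 (bond order 0.06), 1.63 Å for H3-N4 (0.14), 1.11 Å for H7-C7 (0.87), 0.99 Å for O3-H3 (0.73).

Where does the transition state lie? The transition state is reached at 44% of the stretch of the path in which the bonds change.

How high does it stand? The calculation gives a 36.2 kcal/mol barrier at ωB97M-V/def2-TZVP//B3LYP-D3(BJ)/def2-SVP in the gas phase, in electronic energy, above the complex of the two partners. The path itself has a 28.6 kcal/mol barrier at B3LYP-D3(BJ)/def2-SVP in the gas phase, in electronic energy, above the complex of the two partners. The blind forecast of 26.0 kcal/mol for the barrier in electronic energy above the complex of the two partners at B3LYP-D3(BJ)/def2-SVP in the gas phase was 2.6 kcal/mol too low.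

Back to H7 and H3 and the same four bonds: the point at 44% of the stretch of the path in which the bonds change has an electronic energy at B3LYP-D3(BJ)/def2-SVP in the gas phase of 28.6 kcal/mol above the complex of the two partners, with 1.50 Å for H7-C6 (bond order 0.34), 1.19 Å for H3-N4 (0.54), 1.28 Å for H7-C7 (0.57), 1.29 Å for O3-H3 (0.35).

The point at 44% of that stretch is not the path's end: its energy stands 39.0 kcal/mol above the minimum at the product end of the path. The calculation has a -10.4 kcal/mol reaction energy at B3LYP-D3(BJ)/def2-SVP in the gas phase, in electronic energy, between the minima at the two ends of the path. At this level and between these minima, the step is further downhill than the forecaster guessed.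

What shape does the path take? The blind forecast that the path would run in one stage holds: along the path the bonds change in one stage.

Do the bonds change together or one after the other? The forecast that O3-H3 would change before H7-C7 along the path has the numbers leaning in its favour: they put O3-H3 ahead, though not by enough on every measure for a firm call. For the bonds at H3, O3-H3 is half changed at 42% of the stretch of the path in which the bonds change, and H3-N4 is half changed at 42% of that stretch. For the bonds at H7, H7-C7 is half changed at 49% of that stretch, and H7-C6 is half changed at 51% of that stretch.

How do the bonds at H7 and H3 compare at the saddle? At the transition state, H7-C7 is less advanced than O3-H3. At the transition state, H7-C6 is less advanced than H3-N4.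

And where does the saddle stand overall? The blind forecast that the transition state would be central holds: at the transition state the four forming and breaking bonds stand, on average, at 47% of their change in bond order; under 40% counts as early and over 60% as late, so it is central; the per cent of the stretch measures something else, the place on the way.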